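Start with what is drawn: `COC(=O)[C:9](=[CH2:8])[CH2:6][N:2]=[N+:1]=[N-:5]>>COC(=O)[C:9]([CH2:8][N:5]=[N+:1]=[N-:2])=[CH2:6]`. On the left, C6 is a methylene carbon that carries the azide through N2, and the azide chain runs on through N1 to the terminal N5. C6 is bonded to C9, and C9 bears the ester group and holds the methylene carbon C8 by a double bond. On the right, the chain hangs from C8 by N5, and the double bond joins C9 to C6. What has to change? N5-C8 forms and N2-C6 breaks. C6-C9 rises to a double bond, and C9-C8 drops to a single bond. The ester group stays on C9, which is bonded to both carbon ends on both sides.

As drawn, from left to right, this step is a [3,3]-sigmatropic shift of an allylic azide (Winstein rearrangement). The molecules on the two sides of this step are the same, though atoms have changed places: the step is degenerate.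

What does a sceptic have to ask next? How high is the saddle point between the two ends, and what does one figure for that height mean? Which energy is it, counted from which zero, and by which method? Does another method give the same figure on the same geometries? How far does each one move from the method that produced those geometries?

These questions call for a convention: here the level is ωB97M-V/def2-TZVP//B3LYP-D3(BJ)/def2-SVP in the gas phase, energies are told in electronic energy and a barrier is measured from the reactant at its lowest located minimum, save where something else is named. For the climb to the saddle point, the calculation finds a barrier that comes to 27.0 kcal/mol in electronic energy above the reactant at its lowest located minimum at ωB97M-V/def2-TZVP//B3LYP-D3(BJ)/def2-SVP in the gas phase.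

Is that the only figure to be had for this saddle point? Now the same structures go through other methods, and on the geometries optimised at B3LYP-D3(BJ)/def2-SVP, the saddle point's and those of the minima on both sides, the barrier in electronic energy above the reactant at its lowest located minimum in the gas phase comes to 26.1 kcal/mol at B3LYP-D3(BJ)/def2-SVP, 28.3 kcal/mol at PBE0-D3(BJ)/def2-SVP, 25.2 kcal/mol at PBE0-D3(BJ)/def2-TZVP, 28.9 kcal/mol at ωB97X-D/6-311+G(d,p) and 27.0 kcal/mol at ωB97M-V/def2-TZVP.

A shift needs a reference, and the reference here is the method behind the geometries. For the first comparison, in electronic energy in the gas phase, the change from B3LYP-D3(BJ)/def2-SVP to PBE0-D3(BJ)/def2-SVP//B3LYP-D3(BJ)/def2-SVP raises the barrier, counted from the reactant at its lowest located minimum, by 2.2 kcal/mol. The second comparison brings a new basis set to the same functional, and in electronic energy in the gas phase, the change from B3LYP-D3(BJ)/def2-SVP to PBE0-D3(BJ)/def2-TZVP//B3LYP-D3(BJ)/def2-SVP moves the barrier, counted from the reactant at its lowest located minimum, by 0.9 kcal/mol: the two values count as about the same. A third comparison completes the set: in electronic energy in the gas phase, the change from B3LYP-D3(BJ)/def2-SVP to ωB97X-D/6-311+G(d,p)//B3LYP-D3(BJ)/def2-SVP raises the barrier, counted from the reactant at its lowest located minimum, by 2.8 kcal/mol.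

One question remains: where does the step lead, once it is over the saddle point? The two ends show a reaction energy that comes to 0.0 kcal/mol in electronic energy between the minima at the two ends of the path at B3LYP-D3(BJ)/def2-SVP in the gas phase. The step has a reaction energy that comes to -0.1 kcal/mol in electronic energy between the minima at the two ends of the path at ωB97M-V/def2-TZVP//B3LYP-D3(BJ)/def2-SVP in the gas phase.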